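Question: for the cycloaddition `FC(F)(F)[C:1]([CH:4]=[CH2:5])=[CH2:7].NC(=O)[CH:9]=[CH2:6]>>NC(=O)[C@H:9]1[CH2:5][CH:4]=[C:1](C(F)(F)F)[CH2:7][CH2:6]1`, describe the step from its structures and state how high its barrier is at each level applied to it.

Answer. The diene `FC(F)(F)[C:1]([CH:4]=[CH2:5])=[CH2:7]` carries a trifluoromethyl group on C1, an inner carbon of the four-carbon chain C7, C1, C4, C5. Its two ends, C7 and C5, are unsubstituted methylene carbons. The second molecule, `NC(=O)[CH:9]=[CH2:6]`, has a primary amide group on C9, while C6 is a methylene end. In the product `NC(=O)[C@H:9]1[CH2:5][CH:4]=[C:1](C(F)(F)F)[CH2:7][CH2:6]1` two new bonds are drawn: C5-C9 forms and C7-C6 forms. C4-C1 rises to a double bond. C5-C4 drops to a single bond, C1-C7 drops to a single bond, and C9-C6 drops to a single bond. The product is a cyclohexene in which the amide-bearing carbon and the trifluoromethyl-bearing carbon stand opposite each other in the ring. At the saddle point the reacting atoms form a ring of six atoms, with the diene s-cis and the approach endo.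

How high is the barrier, and what energy does the step set free? As convention, the level is B3LYP-D3(BJ)/def2-SVP in the gas phase and the energies are given in electronic energy, unless something else is named; a barrier is counted from the separated molecules. For the optimised structures the result is a barrier of 8.9 kcal/mol in electronic energy above the separated molecules at B3LYP-D3(BJ)/def2-SVP in the gas phase. The same structures yield a reaction energy of -50.5 kcal/mol in electronic energy between the separate, relaxed molecules of the two sides at B3LYP-D3(BJ)/def2-SVP in the gas phase.

What do the other levels give as single points on these optimised structures? Keeping to the list in one line, with the saddle point and the minima on both sides kept as optimised at B3LYP-D3(BJ)/def2-SVP, the barrier in electronic energy above the separated molecules in the gas phase comes to 8.9 kcal/mol at B3LYP-D3(BJ)/def2-SVP, 9.0 kcal/mol at B3LYP-D3(BJ)/6-31G(d), 13.7 kcal/mol at M06-2X/6-311+G(d,p), 10.5 kcal/mol at PBE0-D3(BJ)/def2-TZVP and 16.9 kcal/mol at ωB97X-D/def2-TZVP. Taking the change of basis set alone, going from B3LYP-D3(BJ)/def2-SVP to B3LYP-D3(BJ)/6-31G(d)//B3LYP-D3(BJ)/def2-SVP, in electronic energy in the gas phase, moves the barrier, counted from the separated molecules, by 0.1 kcal/mol, which counts as about the same. Next, going from B3LYP-D3(BJ)/def2-SVP to PBE0-D3(BJ)/def2-TZVP//B3LYP-D3(BJ)/def2-SVP, in electronic energy in the gas phase, raises the barrier, counted from the separated molecules, by 1.6 kcal/mol. Here the calculation also has a reaction energy of -54.9 kcal/mol in electronic energy between the separate, relaxed molecules of the two sides at PBE0-D3(BJ)/def2-TZVP//B3LYP-D3(BJ)/def2-SVP in the gas phase. Then, going from B3LYP-D3(BJ)/def2-SVP to M06-2X/6-311+G(d,p)//B3LYP-D3(BJ)/def2-SVP, in electronic energy in the gas phase, raises the barrier, counted from the separated molecules, by 4.8 kcal/mol. Beside it stands a reaction energy of -50.6 kcal/mol in electronic energy between the separate, relaxed molecules of the two sides at M06-2X/6-311+G(d,p)//B3LYP-D3(BJ)/def2-SVP in the gas phase. Finally, going from B3LYP-D3(BJ)/def2-SVP to ωB97X-D/def2-TZVP//B3LYP-D3(BJ)/def2-SVP, in electronic energy in the gas phase, raises the barrier, counted from the separated molecules, by 7.9 kcal/mol. The companion value is a reaction energy of -51.2 kcal/mol in electronic energy between the separate, relaxed molecules of the two sides at ωB97X-D/def2-TZVP//B3LYP-D3(BJ)/def2-SVP in the gas phase.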